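At the reactant end of the path, before any bond has started to change, one neutral molecule stands alone. It is `CC(=O)[C@@:7](C)([CH3:5])[S@@:1](C)=[O:3]`, a ketone with a sulfur atom on the carbon next to its carbonyl group. The step as drawn runs `CC(=O)[C@@:7](C)([CH3:5])[S@@:1](C)=[O:3]>>CC(=O)[C:7](C)=[CH2:5].C[S:1][OH:3]`. As drawn, from left to right, this step is a sulfoxide syn elimination.

What sits on C7? Four groups, and none of them is a hydrogen: the acetyl group, joined through its carbonyl carbon; an unlabelled methyl group; the methyl group whose carbon is C5; and the sulfur atom S1.

What sits on the sulfur? S1 bears C7, a methyl group of its own and the oxygen O3. As drawn, O3 is doubly bonded to S1, is joined to no other atom and carries no hydrogen.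

Which hydrogen is the one that moves? C5 carries three hydrogens, and the label H5 marks the one that travels. The unlabelled methyl group on C7 is drawn just like the one at C5, but in this step it stays a methyl group. The two other hydrogens on C5 stay where they are.

Which bonds change? H5-O3 forms. H5-C5 breaks. C7-S1 breaks. C5-C7 rises to a double bond, and S1-O3 drops to a single bond. On the drawn structures, this makes one new bond and two broken ones, all in the same step, and one molecule on the left becomes two on the right.

What stands at the product end? The carbon fragment is `CC(=O)[C:7](C)=[CH2:5]`. In it, C7 still bears the acetyl group and the unlabelled methyl group, and C5 has become a methylene end, so the acetyl group now sits directly on a carbon of the alkene. The sulfur fragment is `C[S:1][OH:3]`, methanesulfenic acid. In it, S1 still bears its methyl group and O3, and O3 now carries the former H5. The carbonyl group of the acetyl unit is drawn alike on both sides, and none of its atoms is labelled.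

Energies are electronic, at B3LYP-D3(BJ)/def2-SVP in the gas phase, counted from the minimum at the reactant end of the path; how far a bond has come means the share made of its change in Wiberg bond order between the path's two ends. The step has a barrier of 17.4 kcal/mol and a reaction energy of +0.8 kcal/mol. The saddle point has H5-O3 at 1.32 Å (bond order 0.38), H5-C5 at 1.30 Å (bond order 0.51) and C7-S1 at 2.58 Å (bond order 0.30). At the saddle point the three forming and breaking bonds have come 52% of their way on the mean; its class, 65 steps computed alike, has a median of 50%, with eight of ten from 49% to 52%: this step lies at the upper edge of that span, within a point of its end. Cut in two at their median reaction energy, +1.2 kcal/mol, these steps stand so: the half with the lower reaction energies has its saddle points at a median of 50%, the other half at 51%: within a point of each other: in this class the two halves do not part; this step is of the half with the lower reaction energies. Three classes computed alike, in the order of their median reaction energies, each with that median and with the median of how far the bonds have come at its saddle points: a 1,3-dipolar cycloaddition of an azomethine ylide to an alkene, 259 steps: -43.0 kcal/mol, 27%; a 1,3-shift of boron from carbon to oxygen in an alpha-boryl ketone, 59 steps: -13.4 kcal/mol, 52%; this step's class, 65 steps: +1.2 kcal/mol, 50%. In this step's class the bonds have come within 2 points of the class's median in eight of ten or more of the steps: so much to allow for on a next step of the class. The def2-SVP basis is too small for the bonds of oxidised sulfur. With the geometries unchanged, a better level, ωB97M-V/def2-TZVP, gives this step a barrier of 30.9 kcal/mol and a reaction energy of +9.6 kcal/mol. At ωB97M-V/def2-TZVP the median reaction energy for this step's class would be about +10 kcal/mol in place of +1.2 kcal/mol. At ωB97M-V/def2-TZVP the median reaction energy for the 1,3-dipolar cycloaddition of an azomethine ylide to an alkene would be about -52 kcal/mol in place of -43.0 kcal/mol.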